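`CC(=O)[N-:4][N+:8](C)=[CH2:5].CS[C:7]#[CH:3]`

Notes to self, starting with what sits at the reacting atoms. N4 carries an acetyl group and the negative formal charge. Its neighbour N8 carries a methyl group and the positive formal charge, and it is double-bonded to C5, a methylene end. In the other molecule, C7 carries a methylthio group and C3 is the terminal carbon, with one hydrogen. The step with its labels: `CC(=O)[N-:4][N+:8](C)=[CH2:5].CS[C:7]#[CH:3]>>CS[C:7]1=[CH:3][N:4](C(C)=O)[N:8](C)[CH2:5]1`. The step drawn here, read from left to right, is a 1,3-dipolar cycloaddition of an azomethine imine to an alkyne.

Left side: two separate molecules. One is `[CH2:5]=[N+:8](C)[N-:4]C(C)=O`, whose reacting chain runs from N4 through N8 to C5. The other is `[CH:3]#[C:7]SC`, whose reacting atoms are the two ends of the triple bond C7-C3. Right side: one molecule, `CSC1=CN(C(C)=O)N(C)C1`. Its single ring is five-membered, made of two adjacent nitrogens and three carbons.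

Two bonds form, and they tie the two molecules together at both ends of each reacting unit. C5-C7 forms between the methylene end and the carbon bearing sulfur. N4-C3 forms between the nitrogen bearing the acetyl group and the terminal carbon. C5-N8 drops to a single bond. C7-C3 drops to a double bond. Neither nitrogen has a formal charge on the product side, and the drawing has no charged atom there at all.

The class is one in which two molecules become one; both reaction energies are taken between the separate, relaxed molecules of the two sides, the reactant side's energy being taken off the product side's; the geometries, the harmonic frequencies and the energies all come from one level, B3LYP-D3(BJ)/def2-SVP in the gas phase; 298.15 K, every species an ideal gas at 1 atm. The electronic reaction energy of this step, -66.3 kcal/mol, becomes -48.1 kcal/mol in free energy: the correction amounts to +18.2 kcal/mol. By itself the entropy term is +14.8 kcal/mol: of two molecules' translation and rotation only one molecule's is left in the product; the remaining +3.4 kcal/mol of the correction comes from zero-point energy and thermal enthalpy. Taking every class together, over 22,021 computed steps in which two molecules become one, none larger than 28 non-hydrogen atoms, the correction has a median of +18.1 kcal/mol, and four in five lie between +16.1 kcal/mol and +19.7 kcal/mol; a step of an unknown class can go by this: add 18.1 kcal/mol to its electronic reaction energy, give or take 2.0 kcal/mol. That count is mostly of cycloadditions, though, and a whole class of any kind can lie outside its margin, often at about 15 kcal/mol. Among 137 counted steps of this class the median correction is +18.1 kcal/mol; +16.6 kcal/mol to +19.4 kcal/mol holds four in five; this step lies inside that range. For a further step of the class: add 18.1 kcal/mol to its electronic reaction energy to obtain the one in free energy; margin 1.5 kcal/mol, as far as that range reaches from the median; the margins told here describe the correction's spread, not the reaction energy's accuracy. The coarser rule, worked on this step, gives -48.2 kcal/mol where the calculation has -48.1 kcal/mol: 0.1 kcal/mol apart, inside the coarser rule's margin of 2.0 kcal/mol. Worked with the class's median, -66.3 kcal/mol plus 18.1 kcal/mol comes to -48.2 kcal/mol, 0.1 kcal/mol from the computed -48.1 kcal/mol, inside the class's margin of 1.5 kcal/mol; the two estimates are equally close.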